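What does this step do to its atoms, and how large is the correction to its reaction energy? Take the groups at the reacting atoms from the drawing, `COC(=O)[C@@H:8]([CH3:1])[S@:7](C)=[O:2]>>COC(=O)[CH:8]=[CH2:1].C[S:7][OH:2]`. The step drawn here, read from left to right, is a sulfoxide syn elimination. On the left stands one molecule, `COC(=O)[C@@H:8]([CH3:1])[S@:7](C)=[O:2]`. Its C8 carries the methyl ester group and one hydrogen, and it is bonded to S7 and to C1. C1 is the carbon of a methyl group, and H1 is one of the three hydrogens on it. S7 carries a methyl group of its own besides O2, and O2 bears no hydrogen on this side. C8 and S7 are both stereocentres as drawn. On the right stand two molecules: `[CH2:1]=[CH:8]C(=O)OC`, methyl acrylate, with C8 and C1 as the two carbons of its double bond, and `C[S:7][OH:2]`, methanesulfenic acid, in which S7 carries O2 and O2 carries the former H1. Neither molecule on the right has a stereocentre. The new bond is H1-O2. Two bonds are gone: H1-C1 and C8-S7. C1-C8 rises to a double bond, and S7-O2 drops to a single bond. The level is B3LYP-D3(BJ)/def2-SVP in the gas phase, for geometries and harmonic frequencies too; both reaction energies are taken between the separate, relaxed molecules of the two sides, the reactant side's energy being taken off the product side's; in this class one molecule becomes two. This step's reaction energy is 12.1 kcal/mol in electronic energy and 9.6 kcal/mol with zero-point energy: a correction of -2.5 kcal/mol. Zero-point energy is what vibrations hold even at absolute zero; two molecules made from one have fewer vibrations together than the one had. Across all classes, over 8,144 computed steps in which one molecule becomes two (none larger than 24 non-hydrogen atoms), -3.8 kcal/mol is the median correction, and from -5.0 kcal/mol to -2.4 kcal/mol lie four in five; for a step whose class is not counted, that gives: electronic reaction energy less 3.8 kcal/mol, margin 1.4 kcal/mol. Narrowed to this class (93 counted steps) the median correction is -2.9 kcal/mol and four in five fall between -3.2 kcal/mol and -2.5 kcal/mol; this step lies at the upper end of that range. With the class known, take 2.9 kcal/mol off a further step's electronic reaction energy to get the one with zero-point energy, with a margin of 0.4 kcal/mol, as far as that range reaches from the median; what the margin covers is the correction's spread, not the error of a reaction energy. For this step the coarser estimate is 8.3 kcal/mol, the computed value 9.6 kcal/mol: 1.3 kcal/mol away, inside the coarser rule's margin of 1.4 kcal/mol. By the class's median, 12.1 kcal/mol less 2.9 kcal/mol, the estimate for this step is 9.2 kcal/mol: a gap of 0.4 kcal/mol to the computed 9.6 kcal/mol, inside the class's margin of 0.4 kcal/mol; the nearer estimate is the class's.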